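The forecaster had only the drawings to go on: the starting ring `C[c:2]1o[c:6](N)[c:8](C)[c:1]1C`, the bicyclic product `CC1=C(C)[C@@]2(N)O[C@@]12C`, and the list of bonds that change. It had no energy, no distance and no geometry from any calculation.

The drawings themselves say a fair amount. C2 and C6 are the two ring carbons on either side of the ring oxygen; C2 carries a methyl group and C6 the amino group. The new bond C6-C2 forms across the ring, so these two carbons and the oxygen end up in a three-membered ring, while C2, C6, C8 and C1 make up a four-membered one. Nothing leaves the molecule. In the product the only double bond left is drawn between C8 and C1, each of which keeps its methyl group.

The forecaster reasoned that the stabilisation of the five-membered ring would have to be given up altogether. It reasoned that the fused small rings of the product would make the step costly in energy, and that the transition state should carry much of that cost. It also argued that the closing motion would be the thermally disfavoured one for a four-electron closure, which should add a further electronic penalty. The forecaster thought the amino group and the methyl groups would give only marginal help. From all this it expected a transition state lying close to the product. It expected C6-C2 to be already a good way toward its final length there.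

Now to the calculated geometry. The saddle point shows a C6-C2 distance of 1.87 Å at the transition state, and the closed bicycle has a C6-C2 distance of 1.47 Å at the product end of the path. A note on definitions is needed here: bond orders are Wiberg bond orders in the IAO basis and charges are IAO charges, at B3LYP-D3(BJ)/def2-SVP. By that yardstick the calculation gives a bond order of 0.39 for C6-C2 at the transition state, and C6-C2 has made 36% of its change in bond order. Around the rest of the carbon frame the calculation gives a bond order of 1.62 for C8-C1 and a bond order of 1.10 for C2-C1. On the course of the reaction, the path has a single stage.

For the energies, what follows is electronic energy at ωB97M-V/def2-TZVP on geometries from B3LYP-D3(BJ)/def2-SVP in the gas phase wherever nothing else is named, with each barrier counted from the minimum at the reactant end of the path. The calculation gives a reaction energy of 59.5 kcal/mol in electronic energy between the minima at the two ends of the path at ωB97M-V/def2-TZVP//B3LYP-D3(BJ)/def2-SVP in the gas phase. For the climb to the saddle point it gives an 86.4 kcal/mol barrier in electronic energy above the minimum at the reactant end of the path at ωB97M-V/def2-TZVP//B3LYP-D3(BJ)/def2-SVP in the gas phase.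

That leaves the three guesses, taken one at a time. On the length of the new bond, the blind forecast of 2.05 Å for C6-C2 at the transition state came out 0.18 Å too long. On where the saddle point sits along the path, the blind forecast that the transition state would be late does not hold: this is an early transition state. On the height of the climb, the blind forecast of 72.0 kcal/mol for the barrier in electronic energy above the minimum at the reactant end of the path at ωB97M-V/def2-TZVP//B3LYP-D3(BJ)/def2-SVP in the gas phase came out 14.4 kcal/mol too low.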